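`F/[CH:2]=[CH:6]/[CH:1]=[CH2:4].Fc1cccc([CH:3]=[O:5])c1`

Note to self: one saddle point, several barriers. The ring to keep in mind has six atoms, C2, C6, C1, C4, O5 and C3, all of them labelled in `F/[CH:2]=[CH:6]/[CH:1]=[CH2:4].Fc1cccc([CH:3]=[O:5])c1>>Fc1cccc([C@@H:3]2[C@@H:2](F)[CH:6]=[CH:1][CH2:4][O:5]2)c1`.

Walking round the left side of the drawing: C2 carries the fluorine and starts a four-carbon chain that runs through C6 and C1 to the methylene end, C4. C2 and C6 share one double bond, C1 and C4 the other. The second molecule is an aldehyde on a fluorinated benzene ring, with C3 as its carbonyl carbon and O5 as its oxygen. The step drawn here, read from left to right, is a hetero-Diels-Alder reaction of a diene with a heterodienophile.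

On the right side, C2 is tied to C3 and C4 is tied to O5, so two bonds form, C2-C3 and C4-O5. C2-C6 drops to a single bond. C1-C4 drops to a single bond. C3-O5 drops to a single bond. C6-C1 rises to a double bond. The saddle point on this path is the exo one.

What is open? How high does that saddle point stand above the two molecules apart? And how far does the height move from one kind of energy to the next? Every value below belongs to the same saddle point and the same two molecules, so only the bookkeeping changes.

One convention for everything that comes: energies are given in electronic energy at ωB97M-V/def2-TZVP//B3LYP-D3(BJ)/def2-SVP in the gas phase and a barrier is counted from the separated molecules, unless something else is named. In those terms the calculation gives the step a barrier of 27.4 kcal/mol in electronic energy above the separated molecules at ωB97M-V/def2-TZVP//B3LYP-D3(BJ)/def2-SVP in the gas phase.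

Zero-point energy is the vibrational energy that a molecule keeps even in its lowest vibrational state, which the bare electronic energy leaves out. With that term in place, the step has a barrier of 29.2 kcal/mol in electronic energy with zero-point energy above the separated molecules at ωB97M-V/def2-TZVP//B3LYP-D3(BJ)/def2-SVP in the gas phase.

Enthalpy comes next, and here the step has a barrier of 28.3 kcal/mol in enthalpy above the separated molecules at ωB97M-V/def2-TZVP//B3LYP-D3(BJ)/def2-SVP in the gas phase. At the geometry level the comparison runs like this: going from electronic energy to enthalpy at B3LYP-D3(BJ)/def2-SVP in the gas phase moves the barrier, counted from the separated molecules, by 0.9 kcal/mol: the two values count as about the same.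

Now free energy. The harmonic treatment gives a barrier of 42.5 kcal/mol in free energy (harmonic, 1 atm) above the separated molecules at ωB97M-V/def2-TZVP//B3LYP-D3(BJ)/def2-SVP in the gas phase. Going from electronic energy to free energy (harmonic, 1 atm) at B3LYP-D3(BJ)/def2-SVP in the gas phase raises the barrier, counted from the separated molecules, by 15.1 kcal/mol.

Then the low modes. Treated the other way, they leave the step with a barrier of 43.4 kcal/mol in free energy (low modes after Grimme, 1 atm) above the separated molecules at ωB97M-V/def2-TZVP//B3LYP-D3(BJ)/def2-SVP in the gas phase.

Last comes the standard state. The harmonic treatment then gives a barrier of 40.6 kcal/mol in free energy (harmonic, 1 M) above the separated molecules at ωB97M-V/def2-TZVP//B3LYP-D3(BJ)/def2-SVP in the gas phase. The low-mode treatment gives a barrier of 41.5 kcal/mol in free energy (low modes after Grimme, 1 M) above the separated molecules at ωB97M-V/def2-TZVP//B3LYP-D3(BJ)/def2-SVP in the gas phase.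

And where does the step lead? The path has a -13.5 kcal/mol reaction energy in electronic energy between the minima at the two ends of the path at B3LYP-D3(BJ)/def2-SVP in the gas phase. It also has a -17.1 kcal/mol reaction energy in electronic energy between the minima at the two ends of the path at ωB97M-V/def2-TZVP//B3LYP-D3(BJ)/def2-SVP in the gas phase.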